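The exam question: what number is meant by the barrier of the step `CO[C:3]1=[CH:4][CH:5]=[CH:1]C1.FC(F)[CH:8]=[O:9]>>CO[C@:3]12C[C@H:1]([CH:5]=[CH:4]1)[O:9][C@H:8]2C(F)F`, and how far does that number depend on the way it is obtained?

Two bonds have to be made, C3-C8 and C1-O9, and no bond has to be cut outright. C8-O9 drops to a single bond, C3-C4 and C5-C1 each drop to a single bond, and C4-C5 rises to a double bond. C3, which bears the methoxy group, takes on C8 as a new neighbour, and C1 takes on O9. C8 keeps its difluoromethyl group. The five-membered carbon ring of the diene survives, and its methylene carbon ends up as a one-carbon bridge between C3 and C1 in the bicyclic product. The new six-membered ring holds C3, C4, C5, C1, O9 and C8. At the transition state the reacting atoms form a ring of six atoms. This transition state is the exo one, with the difluoromethyl group as the reference group.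

The step drawn here, read from left to right, is a hetero-Diels-Alder reaction of a diene with a heterodienophile.

Four questions are open. How high does the saddle point stand above the two separated molecules? How far does that figure move when the same geometries are taken to other levels of theory? What becomes of it when a solvent model comes in? And where does the step lead?

To fix the terms: what follows is electronic energy at ωB97M-V/def2-TZVP on geometries from B3LYP-D3(BJ)/def2-SVP in the gas phase, with each barrier counted from the separated molecules, wherever nothing else is named. The step has a barrier of 18.2 kcal/mol in electronic energy above the separated molecules at ωB97M-V/def2-TZVP//B3LYP-D3(BJ)/def2-SVP in the gas phase.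

The same stationary points can now be taken to other levels of theory. Set side by side, with the saddle point and the minima on both sides kept as optimised at B3LYP-D3(BJ)/def2-SVP, the barrier in electronic energy above the separated molecules in the gas phase comes to 13.3 kcal/mol at B3LYP-D3(BJ)/def2-SVP, 20.3 kcal/mol at B3LYP/6-31G(d), 12.4 kcal/mol at B3LYP-D3(BJ)/6-31G(d), 10.5 kcal/mol at PBE0-D3(BJ)/def2-SVP and 18.2 kcal/mol at ωB97M-V/def2-TZVP. Each of these values can be read against the level on which the geometries were optimised. Against that reference, in electronic energy in the gas phase, the change from B3LYP-D3(BJ)/def2-SVP to B3LYP/6-31G(d)//B3LYP-D3(BJ)/def2-SVP raises the barrier, counted from the separated molecules, by 7.0 kcal/mol. The next comparison uses the same reference: in electronic energy in the gas phase, the change from B3LYP-D3(BJ)/def2-SVP to B3LYP-D3(BJ)/6-31G(d)//B3LYP-D3(BJ)/def2-SVP moves the barrier, counted from the separated molecules, by 0.9 kcal/mol: the two values count as about the same. For the last of these comparisons, in electronic energy in the gas phase, the change from B3LYP-D3(BJ)/def2-SVP to PBE0-D3(BJ)/def2-SVP//B3LYP-D3(BJ)/def2-SVP lowers the barrier, counted from the separated molecules, by 2.8 kcal/mol.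

Solvent comes last, in two continuum models for each of two solvents. In the first setting, at B3LYP-D3(BJ)/def2-SVP, in electronic energy, a conductor-like polarizable continuum model of acetonitrile in place of the gas phase moves the barrier, counted from the separated molecules, by 0.8 kcal/mol: the two values count as about the same. In the second, at B3LYP-D3(BJ)/def2-SVP, in electronic energy, the SMD (solvation model based on density) continuum model of acetonitrile in place of the gas phase moves the barrier, counted from the separated molecules, by 0.2 kcal/mol: the two values count as about the same. In the third, at B3LYP-D3(BJ)/def2-SVP, in electronic energy, a conductor-like polarizable continuum model of toluene in place of the gas phase moves the barrier, counted from the separated molecules, by 0.4 kcal/mol: the two values count as about the same. In the fourth, at B3LYP-D3(BJ)/def2-SVP, in electronic energy, the SMD (solvation model based on density) continuum model of toluene in place of the gas phase moves the barrier, counted from the separated molecules, by 0.4 kcal/mol: the two values count as about the same.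

There remains the end of the path. The step shows a -1.5 kcal/mol reaction energy in electronic energy between the minima at the two ends of the path at B3LYP-D3(BJ)/def2-SVP in the gas phase. It also shows a -6.7 kcal/mol reaction energy in electronic energy between the minima at the two ends of the path at ωB97M-V/def2-TZVP//B3LYP-D3(BJ)/def2-SVP in the gas phase.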